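`O=[C:4]1[C@H:9]2[CH:11]=[C:3](c3ccccc3)[C@@H:5]([O:7]1)[C:10](Br)=[CH:8]2`

Look for C9-C4 and C5-O7 in `O=[C:4]1[C@H:9]2[CH:11]=[C:3](c3ccccc3)[C@@H:5]([O:7]1)[C:10](Br)=[CH:8]2>>O=[C:4]=[O:7].Br[c:10]1[cH:5][c:3](-c2ccccc2)[cH:11][cH:9][cH:8]1`: those are the two bonds you have to break.

The step drawn here, read from left to right, is a retro-Diels-Alder loss of carbon dioxide from the bicyclic adduct of a 2-pyrone and an alkyne.

What is the molecule on the left? It is a bicycle with two bridgehead carbons, C9 and C5, each carrying one hydrogen. Three bridges of two atoms run between them. One bridge is the lactone unit: C4, the carbonyl carbon, is bonded to C9, and O7, the ring oxygen, is bonded to C5. Another bridge is C11 and C3, joined by a double bond, with C11 bonded to C9 and C3 bonded to C5. The remaining bridge is C8 and C10, also joined by a double bond, with C8 bonded to C9 and C10 bonded to C5. Where are the substituents? C3 carries the phenyl group and C10 carries the bromine atom, and both of these carbons are bonded to C5.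

And on the right? You find two molecules. C4, O7 and the carbonyl oxygen make up carbon dioxide, and O7-C4 rises to a double bond. The six carbons C9, C11, C3, C5, C10 and C8 make up a benzene ring, with the bromine and the phenyl group meta to each other. Do you have to make any bond between atoms that were apart? You do not: every connection on the right already stands on the left. C9-C11, C9-C8, C3-C5 and C5-C10 gain double-bond character in the benzene ring, and C11-C3 and C8-C10, drawn double on the left, become ring bonds of that same benzene.

The two levels differ in how the energy is computed, not in the structures: the geometries are those of B3LYP-D3(BJ)/def2-SVP; the energies are electronic, in the gas phase; each reaction energy is taken between the separate, relaxed molecules of the two sides. At M06-2X/def2-TZVP this step's reaction energy is -46.7 kcal/mol; at ωB97M-V/def2-TZVP it is -44.2 kcal/mol, a shift of +2.5 kcal/mol. In this class, with 367 steps counted, the shift has a median of +2.7 kcal/mol, eight of ten from +2.4 kcal/mol to +3.2 kcal/mol; this step is among those counted and lies inside that span. Given a further step of the class, add 2.7 kcal/mol to its reaction energy at M06-2X/def2-TZVP to estimate the one at ωB97M-V/def2-TZVP, give or take 0.5 kcal/mol, as far as that span reaches from the median; that margin is on the change of level alone. For this step the rule yields -46.7 kcal/mol plus 2.7 kcal/mol, that is -44.0 kcal/mol, against -44.2 kcal/mol at ωB97M-V/def2-TZVP; the difference, 0.2 kcal/mol, is inside the margin.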